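Two bonds at silicon have to change in `C[Si:8](C)(C)[CH2:5][C:1](c1ccccc1)=[O:7]>>C[Si:8](C)(C)[O:7][C:1](c1ccccc1)=[CH2:5]`. Si8-O7 forms. Si8-C5 breaks. The step drawn here, read from left to right, is a 1,3-shift of a silyl group from carbon to oxygen.

The reactant, `C[Si:8](C)(C)[CH2:5][C:1](=[O:7])c1ccccc1`, is a ketone. Its carbonyl carbon C1 is double-bonded to O7 and bears two carbon substituents: an unsubstituted phenyl ring and the methylene carbon C5. O7 carries no further substituent. C5 bears two hydrogens and stands between C1 and Si8. Si8 is the silicon of a trimethylsilyl group, bonded to three methyl groups and to C5. The atoms C5, C1 and O7 make up a chain of three atoms, and Si8 is attached to its carbon end, C5, as drawn on the left.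

Besides the two bonds to silicon, two bonds of that chain change. C5-C1 rises to a double bond, and C1-O7 drops to a single bond. The three methyl groups remain on Si8 on both sides of the arrow, the phenyl ring remains on C1, and the two hydrogens remain on C5. The drawing has one neutral molecule on each side, with the same atoms on the left and on the right, and it carries no formal charge on any atom.

The product, `[CH2:5]=[C:1]([O:7][Si:8](C)(C)C)c1ccccc1`, is a silyl enol ether. What is new in it is the Si8-O7 bond, which makes O7 the link between C1 and silicon, and the C5-C1 double bond, which makes C5 a terminal methylene group.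

Barriers from the reactant at its lowest located minimum, in electronic energy, in the gas phase, on geometries optimised at B3LYP-D3(BJ)/def2-SVP. The barrier of this step: 32.3 kcal/mol at B3LYP/def2-SVP; 33.6 kcal/mol at B3LYP-D3(BJ)/def2-SVP; the move, +1.3 kcal/mol. The class's own record, 83 steps computed alike: a median move of +1.0 kcal/mol, eight of ten from +0.1 kcal/mol to +1.7 kcal/mol: this step lies inside that span. In eight of ten or more of these steps the class's median, added to the barrier at B3LYP/def2-SVP, gave the barrier at B3LYP-D3(BJ)/def2-SVP to within 0.9 kcal/mol: on a next step of the class computed alike allow for that much. For this step the sum is 33.3 kcal/mol and the barrier at B3LYP-D3(BJ)/def2-SVP 33.6 kcal/mol: 0.3 kcal/mol apart, within the allowance; taken as it is, the barrier at B3LYP/def2-SVP misses that at B3LYP-D3(BJ)/def2-SVP by 1.3 kcal/mol; this step is one of the 83 steps counted.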